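I start with what is drawn. The reactant is `CN(C#N)CCCN`, with labels `CN(C[CH2:2][CH2:3][NH2:1])[C:7]#[N:4]`. A tertiary nitrogen carries a methyl group, the cyano group and a chain of three methylene carbons. That chain ends in a primary amine. C7 is the cyano carbon and N4 its nitrogen. N1 is the amine nitrogen, and H1 sits on it. C3 is the methylene bonded to N1. C2 is the next methylene along the chain.

Now the products. One is `[H]/[N:4]=[C:7]1\[CH2:2]CN1C`, a four-membered ring with an exocyclic imine. The other is `[CH2:3]=[NH:1]`. I list the changes. C2-C7 forms. N4-H1 forms. C3-C2 breaks. N1-H1 breaks. C3-N1 rises to a double bond. C7-N4 drops from a triple to a double bond. At the transition state the reacting atoms form a ring of six atoms.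

What would one expect from the structures alone? The forecaster pictured all the changes passing through a single transition state, and it expected no hidden intermediate on the way. The forecaster reasoned that cleaving a carbon-carbon single bond with no heteroatom help at C2 should be costly. It thought the small new ring and the reshaping of the triple bond would add to the cost. The forecaster judged the amine a weak donor of hydrogen, and it judged the cyano nitrogen a weak acceptor. On the position, it expected a late transition state, one that would look like the product. On the hydrogen, it expected N1-H1 to stretch before N4-H1 is made, because the forecaster thought N4 would become basic only as C2-C7 builds up.

Now I walk the path. I fix my conventions before any number: the level is B3LYP-D3(BJ)/def2-SVP in the gas phase and the energies are given in electronic energy, unless something else is named; a barrier is counted from the minimum at the reactant end of the path. One more convention: by bond order is meant the Wiberg bond order in the IAO basis, by charge the IAO charge.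

My first stop is near the reactant end. I look at where H1 stands between the two nitrogens, and at the two carbon-carbon contacts of C2. In the calculation, at 25% of the stretch of the path in which the bonds change the electronic energy at B3LYP-D3(BJ)/def2-SVP in the gas phase is 37.3 kcal/mol above the minimum at the reactant end of the path, with C2-C7 at 2.57 Å (bond order 0.02), N4-H1 at 1.82 Å (0.07), C3-C2 at 1.96 Å (0.81), N1-H1 at 1.02 Å (0.84).

Where is the top? I commit to asking that next. The computed path shows that the transition state lies at 66% of the stretch of the path in which the bonds change. The climb to it comes out as a 69.7 kcal/mol barrier in electronic energy above the minimum at the reactant end of the path at B3LYP-D3(BJ)/def2-SVP in the gas phase. On the same geometries, the second method gives a 79.5 kcal/mol barrier in electronic energy above the minimum at the reactant end of the path at ωB97M-V/def2-TZVP//B3LYP-D3(BJ)/def2-SVP in the gas phase. As for the height, the blind forecast of 55.0 kcal/mol for the barrier in electronic energy above the minimum at the reactant end of the path at B3LYP-D3(BJ)/def2-SVP in the gas phase came out 14.7 kcal/mol too low.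

How far have the bonds come at the top? C3-C2 is further along than C2-C7 at the transition state. Among the other three, C2-C7, N4-H1 and N1-H1 are about equally far along at the transition state. Regarding the position of the saddle point, the blind forecast that the transition state would be late does not hold: judged by how far the bond changes have come, the transition state is central.

Next I step past the top. What to watch now is which nitrogen has H1, and what is left between C3 and C2. The optimised path has it that at 75% of the stretch of the path in which the bonds change the electronic energy at B3LYP-D3(BJ)/def2-SVP in the gas phase is 61.3 kcal/mol above the minimum at the reactant end of the path, with C2-C7 at 2.01 Å (bond order 0.65), N4-H1 at 1.06 Å (0.71), C3-C2 at 2.51 Å (0.10), N1-H1 at 1.54 Å (0.19).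

Then the hydrogen itself. For the donor side, N1-H1 reaches half of its change at 66% of the stretch of the path in which the bonds change. For the acceptor side, N4-H1 reaches half of its change at 67% of that stretch. The blind forecast that N1-H1 would change before N4-H1 along the path stays open: the calculation does not settle it.

One question remains, the shape of the whole path. The forecast that the path would run in one stage holds: the path has a single stage.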